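How high is the barrier for this step, `Fc1c(N2C(=O)CN(CC2=O)C)cc(c(c1)Cl)OC[C:9]#[CH:6].[N+:4](=[N-:5])=[N:3]c1ccc(cc1)OC>>c1c(N2C(CN(C)CC2=O)=O)c(F)cc(c1OC[c:9]1[cH:6][n:5][n:4][n:3]1-c1ccc(cc1)OC)Cl`, and how long are the two new bonds at its transition state?

The forecaster thought that this alkyne would get no real electronic activation. It reasoned that the oxygen one carbon away would polarise the triple bond only weakly.

The drawing shows a cycloaddition of an azide to a terminal alkyne that gives the 1,5-triazole.

Read off the drawing, C6 is the alkyne carbon that bears hydrogen, and C9 bears the methylene group of the ether arm. N3 carries the anisyl ring, and N5 is the outer nitrogen of the azide. Two bonds form, C6-N5 and C9-N3. The triazole ring of the product has five atoms.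

The forecaster expected the anisyl group to do little to lower the cost of bending the azide and the alkyne. It thought that this bending cost would dominate the barrier. The forecaster reasoned that the remote rings might hold the two partners together through dispersion, and it thought that some of that contact might be lost at the saddle point. That loss should push the barrier somewhat up.

Now the two lengths. The forecaster pictured the aryl-bearing nitrogen N3 meeting the substituted carbon C9. It reasoned that repulsion at this contact would hold C9-N3 back. The terminal nitrogen N5 should come closer to the bare carbon C6. The forecaster concluded that C6-N5 would be the shorter of the two forming bonds.

Let us turn to the energies. Behind both geometries and energies stands OrbMol v2, which is a neural network potential. The potential imitates ωB97M-V with def2-TZVPD. Energies and geometries both include a correction from a small network taught on similar steps at the potential's target DFT level. Gas-phase electronic energy is meant, counted from the two partners' complex. The step you asked about has a 23.9 kcal/mol barrier. The blind guess of 24.0 kcal/mol for the barrier turned out 0.1 kcal/mol too high. For the whole step the computed balance is a -65.2 kcal/mol reaction energy, between the minima at either end. A single arrangement and conformer of the partners was followed, and a lower one is not ruled out.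

Next come the bonds themselves. GFN2-xTB gave charges and Wiberg bond orders. At the saddle point the two forming bonds carry a bond order of 0.31 for C6-N5 at the transition state and a bond order of 0.25 for C9-N3. The two alkyne carbons show a bond order of 2.56 for C6-C9. Within the azide chain the calculation returns a bond order of 1.45 for N3-N4 and a bond order of 2.07 for N4-N5.

For the distances, take the product as the reference, with C6-N5 measuring 1.36 Å at the path's product end and C9-N3 measuring 1.35 Å at the product end. The optimised saddle point shows C6-N5 at 2.08 Å. The forecast of 2.08 Å for C6-N5 turned out right to the printed digit. The other forming bond shows C9-N3 of length 2.18 Å in the transition structure. The forecast of 2.26 Å for C9-N3 ended up 0.08 Å too long.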